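`c1ccc(c(c1F)Cl)C1=C(c2c(nc(nc2)Nc2cc(c(cc2)N2CCN(CC2)C)C)[N:3]([C@H:1]2[CH2:5][N:8]([C:2](=O)[CH2:9]C)[CH2:4][CH2:7][CH2:6]2)C1)C`

I start with the ring that moves, C4-C7-C6-C1-C5-N8. `c1ccc(c(c1F)Cl)C1=C(c2c(nc(nc2)Nc2cc(c(cc2)N2CCN(CC2)C)C)[N:3]([C@H:1]2[CH2:5][N:8]([C:2](=O)[CH2:9]C)[CH2:4][CH2:7][CH2:6]2)C1)C` N8 carries the propanoyl group through C2, and C2 also holds the carbonyl oxygen and C9. C1 carries N3, and N3 sits in a ring fused to a pyrimidine ring. I name the event first. No bond forms or breaks: this is a piperidine ring leaving its chair. The chair is the one in which N3 on C1 is equatorial. A chair lies at the start and a boat-like form at the end. I take all my numbers from one place. Energies and structures were obtained with OrbMol v2 (a neural network potential).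

The forecaster read N8 as an amide nitrogen, held almost planar by the propanoyl group, with its lone pair delocalised into the carbonyl. That flattening, the forecaster reasoned, eased the torsional strain that builds up on the way through the half-chair-like region, and the barrier was therefore put a little below that of plain cyclohexane. The group on C1 struck the forecaster as bulky, and it had to swing as the ring twisted, at the cost of a small penalty from gauche contacts with C5, C6 and the amide plane. The strain at C4 and C5 from the held propanoyl group was judged to change little between the forms. The forecaster placed the twist-boat above the chair by somewhat less than in cyclohexane, since the planar nitrogen removed some eclipsing and flagpole strain. The bulky substituent was thought to offset part of that gain.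

Now I turn to the calculation. What does the ring do at the saddle point? At the saddle point the total pucker of the ring comes to 0.57 Å; it is 0.57 Å in the chair and 0.74 Å in the boat-like form. What about N8, with its propanoyl group? The sum of the three bond angles at N8 moves from about 360° through 358° at the saddle point to about 360°. The twist about C2-N8 (zero when flat) is about 0° at the saddle point. How far up is the saddle point? The measure is gas-phase electronic energy, from the first minimum. I find a barrier of 10.9 kcal/mol. The path began from a single starting conformer. The guess for the barrier, 10.0 kcal/mol, came out 0.9 kcal/mol too low. The second minimum sits 4.6 kcal/mol above the first. For the end minus the start the guess was 4.5 kcal/mol, 0.1 kcal/mol too low. I note a barrier of 6.3 kcal/mol for the way back. The potential was fitted to ωB97M-V/def2-TZVPD. I keep one limit in mind. Other ways out of this chair, and the other chair, were not computed.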